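Let us begin with what the forecaster could see: the structures on the board and the bonds that change written beside them. No number from the calculation was in its view. We draw the step as `C/[N:8]=[C:4](\c1ccccc1Cl)[N:2]=[N+:1]=[N-:9]>>C[n:8]1[c:4](-c2ccccc2Cl)[n:2][n:1][n:9]1`.

As drawn, from left to right, this step is an azide-tetrazole ring closure.

Let us read the left side slowly. N8 carries the methyl group and is doubly bonded to C4. C4 also carries the chlorophenyl ring and is joined to N2, where the azide chain of N2, N1 and N9 begins. The one new bond on our list is N8-N9, and nothing on the list breaks. On the right, the product has a five-membered ring of four nitrogens and one carbon, with the methyl group on one of those nitrogens and the chlorophenyl ring on the carbon.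

The forecaster reasoned that the lone pair of N8 would attack N9 in an in-plane closure. It judged that the methyl group lay on the same side as the aryl group, and it concluded that the lone pair already faced the azide chain. The forecaster assumed that no inversion at N8 would be needed, so the barrier should reflect the cyclization alone. The forecaster expected the chlorophenyl group neither to help nor to hinder the closure. It expected the closure to run easily and it guessed a barrier to match. At the transition state the new bond should still be long beside the final ring bond. The forecaster pictured that transition state about midway between the open chain and the closed ring.

Now we turn to the calculation, and we fix our terms: unless something else is named, an energy here is a free energy (low modes after Grimme, 1 M) at ωB97M-V/def2-TZVP on geometries from B3LYP-D3(BJ)/def2-SVP in the gas phase, and a barrier is counted from the minimum at the reactant end of the path. The calculation locates a transition state with a single imaginary frequency of 283i cm-1. Along the path the bonds change in one stage.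

How high is the climb? The closure costs a 14.3 kcal/mol barrier in free energy (low modes after Grimme, 1 M) above the minimum at the reactant end of the path at ωB97M-V/def2-TZVP//B3LYP-D3(BJ)/def2-SVP in the gas phase. The blind forecast of 17.0 kcal/mol for the barrier in free energy (low modes after Grimme, 1 M) above the minimum at the reactant end of the path at ωB97M-V/def2-TZVP//B3LYP-D3(BJ)/def2-SVP in the gas phase came out 2.7 kcal/mol too high.

Next on the board comes a reaction energy of -20.8 kcal/mol in free energy (low modes after Grimme, 1 M) between the minima at the two ends of the path at ωB97M-V/def2-TZVP//B3LYP-D3(BJ)/def2-SVP in the gas phase.

What about the new bond itself? The closed ring has N8-N9 at 1.35 Å at the product end of the path, and the optimised structure of the saddle point has N8-N9 at 2.19 Å at the transition state. The forecast of 2.00 Å for N8-N9 came out 0.19 Å too short.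

Let us turn to charges and bond orders, where the charges are IAO charges and the bond orders are of Wiberg's kind, in the IAO basis, at B3LYP-D3(BJ)/def2-SVP. For N8 we write -0.30 e on N8 at the reactant end of the path and -0.24 e on N8 at the transition state. For N9 the pair is -0.13 e on N9 at the reactant end of the path and -0.07 e on N9 at the transition state.

How far have the bonds come? On the new bond we have N8-N9 with a bond order of 0.33, and N8-N9 stands at 23% of its change in bond order. Around the rest of the ring we write down N1-N9 with a bond order of 2.21, C4-N2 with a bond order of 1.10 and N8-C4 with a bond order of 1.75.

The blind forecast that the transition state would be central does not hold: this is an early transition state.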